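`CC(C)[C:3](C(C)C)=[C:1]=O.C[C:5]#[CH:6]`

The question is what the pair of groups on C3 does to the barrier for adding a ketene across propyne, and which other computed quantity goes along with that barrier. In every member C3 is the outer carbon of the ketene and carries two identical groups, while its neighbour C1 carries only the oxygen. The isopropyl member `CC(C)[C:3](=[C:1]=O)C(C)C` has a branched carbon on C3. The methoxymethyl member `COC[C:3](=[C:1]=O)COC` and the cyanomethyl member `N#CC[C:3](=[C:1]=O)CC#N` each have a methylene on C3, with an ether oxygen or a cyano group attached to that methylene. The ethoxy member `CCO[C:3](=[C:1]=O)OCC` has an oxygen bound directly to C3. Three members thus place a carbon on C3, and one places an oxygen there. The partner `[CH:6]#[C:5]C` is the same throughout: C6 bears a hydrogen and C5 bears a methyl group.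

The isopropyl member reacts as `CC(C)[C:3](C(C)C)=[C:1]=O.C[C:5]#[CH:6]>>CC(C)[C:3]1(C(C)C)[C:1](=O)[CH:6]=[C:5]1C`, and the other three change the same atoms. Two bonds form, C1-C6 and C3-C5. C3-C1 drops to a single bond. C6-C5, a triple bond in the alkyne, is drawn as a double bond in the product. The product `CC1=CC(=O)C1(C(C)C)C(C)C` is a four-membered ring holding a ketone.

The forecaster reasoned that the ketene would be the electron-poor partner and that C3 would take up negative character. It argued that the ranking should depend on how each pair of groups changed the ketene's electrophilicity, accepted that character and got in the way of the C3-C5 bond. The forecaster expected the cyanomethyl groups to give the lowest barrier, since they should pull electron density through one methylene and should stabilize the charge on C3. The forecaster judged that the methoxymethyl groups would act in the same direction more weakly and would come second. The isopropyl groups were expected to donate electron density and to obstruct the approach of C5, and that should take the barrier further up. The ethoxy groups were expected to feed their lone pairs into the ketene and to resist negative character at C3, and the forecaster concluded that this member would be the slowest, above even the isopropyl member.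

For the numbers now to come, energies are given in electronic energy at ωB97M-V/def2-TZVP//B3LYP-D3(BJ)/def2-SVP in the gas phase, unless something else is named, and a barrier is counted from the separated molecules. As to the ordering of the four barriers, the blind forecast that the barriers would rise in the order the cyanomethyl member, the methoxymethyl member, the isopropyl member and the ethoxy member does not hold: in rising order of the barrier in electronic energy above the separated molecules at ωB97M-V/def2-TZVP//B3LYP-D3(BJ)/def2-SVP in the gas phase: the ethoxy member, 12.2 kcal/mol; the cyanomethyl member, 23.7 kcal/mol; the methoxymethyl member, 28.5 kcal/mol; the isopropyl member, 30.2 kcal/mol. The calculation spreads the series over a range of 18.0 kcal/mol between the lowest and the highest value of the barrier in electronic energy above the separated molecules at ωB97M-V/def2-TZVP//B3LYP-D3(BJ)/def2-SVP in the gas phase in the series. Beside that stands a range of 14.9 kcal/mol between the lowest and the highest value of the barrier in electronic energy above the separated molecules at B3LYP-D3(BJ)/def2-SVP in the gas phase in the series.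

For the transition states, by bond order is meant the Wiberg bond order in the IAO basis, at B3LYP-D3(BJ)/def2-SVP. Distances come next. In the optimised structures, in rising order of the length of C3-C5 at the transition state: the methoxymethyl member, 2.65 Å; the cyanomethyl member, 2.69 Å; the isopropyl member, 2.76 Å; the ethoxy member, 2.89 Å. Does this distance go along with the barrier?

Among the four members, in four of the six pairs that differ in both, the lower barrier in electronic energy above the separated molecules at ωB97M-V/def2-TZVP//B3LYP-D3(BJ)/def2-SVP in the gas phase goes with the longer C3-C5 distance at the transition state, in the other two with the shorter: the two do not go one way together.

At the other forming bond, in rising order of the length of C1-C6 at the transition state: the methoxymethyl member, 1.60 Å, and the isopropyl member, 1.62 Å, and the cyanomethyl member, 1.63 Å, about the same; the ethoxy member, 1.97 Å. How far have the two forming bonds come? On average the two forming bonds stand at 21% of their change in bond order at the transition state of the ethoxy member, and the transition state of the ethoxy member is early. For the remaining members, on average the two forming bonds stand at 44% of their change in bond order at the transition state of the cyanomethyl member; on average the two forming bonds stand at 46% of their change in bond order at the transition state of the isopropyl member; on average the two forming bonds stand at 49% of their change in bond order at the transition state of the methoxymethyl member. The transition state of the cyanomethyl member is central; the transition state of the isopropyl member is central; the transition state of the methoxymethyl member is central.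

Each member also has its two bonds to compare. At the transition state of the ethoxy member, C1-C6 is further along than C3-C5, and C1-C6 is further along than C3-C5 at the transition state of the cyanomethyl member. At the transition state of the isopropyl member, C3-C5 is less advanced than C1-C6, and at the transition state of the methoxymethyl member, C3-C5 is less advanced than C1-C6. The calculation assigns a synchronicity of 0.37 at the transition state of the ethoxy member and a synchronicity of 0.49 at the transition state of the cyanomethyl member. Beside these stand a synchronicity of 0.53 at the transition state of the isopropyl member and a synchronicity of 0.56 at the transition state of the methoxymethyl member.

The remaining quantity is the reaction energy. In the calculation, in rising order of the reaction energy in electronic energy between the separate, relaxed molecules of the two sides at ωB97M-V/def2-TZVP//B3LYP-D3(BJ)/def2-SVP in the gas phase: the ethoxy member, -59.9 kcal/mol; the cyanomethyl member, -47.8 kcal/mol; the isopropyl member, -43.4 kcal/mol, and the methoxymethyl member, -42.8 kcal/mol, about the same. Does the reaction energy go along with the barrier here?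

Among the four members, in every pair that differs in both, the lower barrier in electronic energy above the separated molecules at ωB97M-V/def2-TZVP//B3LYP-D3(BJ)/def2-SVP in the gas phase goes with the lower reaction energy between the separate, relaxed molecules of the two sides; in one further pair the barrier differs though the reaction energy does not.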